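`C/[N:5]=[N+:8](\C)[N-:3]C(=O)C(F)(F)F.Cl[C:4]#[CH:1]>>C[N:5]1[N:8](C)[N:3](C(=O)C(F)(F)F)[C:4](Cl)=[CH:1]1`

`CC(=O)[N-:3]/[N+:8](C)=[N:5]/C.Cl[C:4]#[CH:1]>>CC(=O)[N:3]1[N:8](C)[N:5](C)[CH:1]=[C:4]1Cl`

Each of the two reactions drawn here, read from left to right, is a 1,3-dipolar cycloaddition of an azimine to an alkyne.

One group separates the two drawings: the trifluoroacetyl member carries a trifluoroacetyl group on N3, and the acetyl member carries an acetyl group there. Each group is joined to N3 through its carbonyl carbon, and the two differ at the carbon beyond the carbonyl, which holds three fluorines in the trifluoroacetyl member and three hydrogens in the acetyl member. N3 gains a bond in the reaction, so the changed group sits directly on a reacting atom. The rest is common to both members. The azimine is a chain of three nitrogens: N5 bears a methyl group and is double-bonded to N8, N8 bears a methyl group and a formal positive charge, and N3 bears the formal negative charge. The alkyne partner is chloroacetylene, with chlorine on C4 and hydrogen on C1. Two bonds form, N5-C1 and N3-C4, and no bond breaks. N5-N8 drops to a single bond, and C1-C4 goes from a triple to a double bond. Each product is a ring of five atoms, N3, N8, N5, C1 and C4, with no formal charges, methyl groups on N5 and N8, chlorine on C4, and the acyl group on N3.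

Two barriers that lie 1.0 kcal/mol or less apart count as too close to call; the barriers are given in electronic energy, in the gas phase; the zero of both barriers is the separated molecules; the energies at both levels rest on the geometries optimised at B3LYP-D3(BJ)/def2-SVP.

The barriers at B3LYP-D3(BJ)/def2-SVP are 8.3 kcal/mol for the trifluoroacetyl member and 7.0 kcal/mol for the acetyl member, a gap of 1.3 kcal/mol with the acetyl member as the lower.

At ωB97M-V/def2-TZVP the calculation gives 13.9 kcal/mol for the trifluoroacetyl member and 12.6 kcal/mol for the acetyl member; between the two lies a gap of 1.3 kcal/mol, the acetyl member being the lower.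

Set against B3LYP-D3(BJ)/def2-SVP, ωB97M-V/def2-TZVP moves the trifluoroacetyl member's barrier by +5.6 kcal/mol and the acetyl member's by +5.6 kcal/mol; the gap, the acetyl member's barrier less the trifluoroacetyl member's, stays at -1.3 kcal/mol: unchanged to the tenth.

For the 354 pairs counted in this class, which 297 reactions make up, barriers move by 6.0 kcal/mol in the median, gaps by 0.5 kcal/mol, each taken without its sign; in eight of ten pairs the gap moves by 1.6 kcal/mol at most; taken over the 213 pairs whose gap is called at B3LYP-D3(BJ)/def2-SVP: the same order at ωB97M-V/def2-TZVP in 187, the other order in 1, too close to call in 25; the class's count takes in this pair too.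

If a further pair of this class is in question, the gap at B3LYP-D3(BJ)/def2-SVP stands for the gap at ωB97M-V/def2-TZVP, give or take 1.6 kcal/mol in eight cases of ten; a single barrier is another matter: its median move, 6.0 kcal/mol, is at least twice the gap's, 0.5 kcal/mol; these numbers leave aside how near either level comes to the truth.

Worked on this pair: a move of 0.0 kcal/mol, within the allowance of 1.6 kcal/mol; and the order stands: the lower barrier is the acetyl member's at B3LYP-D3(BJ)/def2-SVP and at ωB97M-V/def2-TZVP.

How often such an estimate holds was counted on some computed cases of the class; for further cases it may hold less often.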